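`CO[c:6]1[cH:9][cH:1]c(=O)o[cH:7]1.CO[C:4]#[C:3]C`

Both reactions start from the same six-membered ring, `CO[c:6]1[cH:9][cH:1]c(=O)o[cH:7]1`. C7 sits next to the ring oxygen, C1 next to the carbonyl carbon, and C6 carries a methoxy group of its own in both cases. Both partners are alkynes with a methyl group on C3. In both, two bonds form, C1-C3 and C7-C4, and the alkyne becomes a two-carbon bridge across the ring, as the methoxy member shows: `CO[c:6]1[cH:9][cH:1]c(=O)o[cH:7]1.CO[C:4]#[C:3]C>>CO[C:6]1=[CH:9][C@@H:1]2C(=O)O[C@H:7]1[C:4](OC)=[C:3]2C`. In the product, C3 and C4 are joined by a double bond, and so are C6 and C9.

What, then, differs? One group only, the one on C4: `C[C:3]#[C:4]OC` has a methoxy group there, `C[C:3]#[C:4]SC` a methylthio group. An oxygen is exchanged for a sulfur as the atom attached to the alkyne. C4 is itself one of the atoms that gain a bond, so the change sits directly on a reacting atom. Two things are open. What does the exchange do to the barrier? And what does it do at each of the two forming bonds at the transition state?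

The barrier comes first. The level is ωB97M-V/def2-TZVP//B3LYP-D3(BJ)/def2-SVP in the gas phase and the energies are given in electronic energy, unless something else is named; a barrier is counted from the separated molecules. In the calculation, from the methoxy member to the methylthio member the barrier in electronic energy above the separated molecules at ωB97M-V/def2-TZVP//B3LYP-D3(BJ)/def2-SVP in the gas phase goes down by 2.1 kcal/mol, from 22.9 kcal/mol to 20.8 kcal/mol. For the same pair, the barrier in electronic energy above the separated molecules at B3LYP-D3(BJ)/def2-SVP in the gas phase for the methoxy member, 14.2 kcal/mol, is lower than that for the methylthio member, 15.7 kcal/mol.

Next, the transition state of each member. The bond orders are of Wiberg's kind, in the IAO basis, at B3LYP-D3(BJ)/def2-SVP. The transition state is early in both members.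

The group stands on C4. The bond to ask about now is C7-C4, the one that C4 itself makes. How far has it come? The share of its change in bond order that C7-C4 has made at the transition state of the methoxy member, 53%, is larger than that at the transition state of the methylthio member, 39%.

C1-C3 joins the ring to the other alkyne carbon, the one with the methyl group. How far has this bond come? The share of its change in bond order that C1-C3 has made at the transition state of the methylthio member, 27%, is larger than that at the transition state of the methoxy member, 14%. Within the methoxy member, at the transition state of the methoxy member, C1-C3 is less advanced than C7-C4.

That leaves the two bonds as a pair. What share do they reach between them? The mean share of their change in bond order that the two forming bonds have made at the transition state of the methoxy member, 33%, and that at the transition state of the methylthio member, 33%, are about the same. How evenly do they change in each member? The synchronicity at the transition state of the methylthio member, 0.82, is larger than that at the transition state of the methoxy member, 0.41.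

Where does each step end? Both end in the bridged product, and in the calculation, the reaction energy in electronic energy between the separate, relaxed molecules of the two sides at ωB97M-V/def2-TZVP//B3LYP-D3(BJ)/def2-SVP in the gas phase for the methoxy member, -50.6 kcal/mol, is lower than that for the methylthio member, -45.7 kcal/mol.

One question remains. Does the barrier go with the share of change made by C1-C3 in this pair?

In this pair the lower barrier in electronic energy above the separated molecules at ωB97M-V/def2-TZVP//B3LYP-D3(BJ)/def2-SVP in the gas phase goes with the larger share of its change in bond order that C1-C3 has made at the transition state.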